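`CN(C)C(=O)c1ccc(-[n:8]2[n:3][n:1][c:9](C)[n:4]2)cc1`

Two bonds have to break here, C9-N1 and N8-N3, and the drawn reaction has none that forms. Both sit in one ring, and cutting both lifts N1 and N3 out of it as a single small molecule. The whole change, labelled: `CN(C)C(=O)c1ccc(-[n:8]2[n:3][n:1][c:9](C)[n:4]2)cc1>>CN(C)C(=O)c1ccc([N-:8][N+:4]#[C:9]C)cc1.[N:1]#[N:3]`.

The reactant is `Cc1nnn(-c2ccc(C(=O)N(C)C)cc2)n1`. It has a five-membered ring with four nitrogens and one carbon, and a benzene ring attached to it through a ring nitrogen. Walking round the labelled ring in `CN(C)C(=O)c1ccc(-[n:8]2[n:3][n:1][c:9](C)[n:4]2)cc1`: N8, N3, N1, C9, N4, and back to N8. So N8 carries the benzene ring, C9 carries a methyl group, and N3, N1 and N4 carry no substituent. On the benzene ring, para to N8, stands a dimethylamide group, with its carbonyl carbon bonded directly to the ring.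

N3 and N1 leave as `[N:1]#[N:3]`: N3-N1 is a bond between two ring atoms in the reactant and the triple bond of dinitrogen in the product. What stays behind is an open chain, `C[C:9]#[N+:4][N-:8]c1ccc(C(=O)N(C)C)cc1`, with its atoms in the order N8, N4, C9. C9-N4 is drawn as a triple bond there. N4 bears a formal plus charge and N8 a formal minus charge, so the chain as a whole is neutral. N8 and N4 stay bonded to each other, as they were in the ring.

Now the groups. The methyl group stays on C9, at one end of the chain. The benzene ring stays on N8, at the other end, with the dimethylamide group still para to N8. No bond inside the dimethylamide group changes. One reactant molecule gives two product molecules.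

As drawn, this reaction is a loss of dinitrogen from a 2,5-disubstituted tetrazole to a nitrile imine; a card of that class is counted over 39 such reactions that we have computed ourselves, each with a path that joins its two ends; all of them have an acceptor group, an alkyl group or a substituted alkyl group as their varied group; the same holds of this reaction, which is not one of them. At ωB97M-V/def2-TZVP//B3LYP-D3(BJ)/def2-SVP in the gas phase, all energies are electronic; a barrier counts from the minimum at the reactant end of the path. Eight of ten barriers of the card lie between 45.7 kcal/mol and 52.9 kcal/mol; the median, 51.5 kcal/mol, is the estimate for this reaction. With each member left out in turn, the median of the others misses its barrier by 2.3 kcal/mol on the mean and comes within two kcal/mol for 79% of them. This reaction's barrier from the calculation itself is 46.1 kcal/mol. Against the card's middle eight tenths this barrier lies inside the span. The estimate missed by 5.4 kcal/mol, too high; that is larger than the card's mean error of 2.3 kcal/mol. At the saddle point, for C9-N1 eight of ten of the card's reactions have 1.78 Å to 1.83 Å; their median, the estimate, is 1.81 Å, and the calculation gives 1.78 Å, 0.03 Å from it; for N8-N3 eight of ten of the card's reactions have 2.13 Å to 2.26 Å; their median, the estimate, is 2.16 Å, and the calculation gives 2.19 Å, 0.03 Å from it. By how far its bonds have changed, this is a late transition state.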